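Let us begin with what is on the board. The molecule is a four-membered ring, `CC[C@H:5]1[CH2:9][CH:2]=[N:6]1`. An ethyl group and one hydrogen sit on C5, and C9 is a methylene next to it. C2 carries one hydrogen and a double bond to N6, and N6 is also bonded to C5, with no group of its own. The ethyl group is the only substituent on the ring, and it stands on an atom of the bond we are about to lose.

Now we write the whole step: `CC[C@H:5]1[CH2:9][CH:2]=[N:6]1>>CC/[CH:5]=[N:6]/[CH:2]=[CH2:9]`.

The step drawn here, read from left to right, is a four-electron ring opening of a 1-azetine.

Reading across the arrow, C9-C5 breaks. C9-C2 rises to a double bond, N6-C5 rises to a double bond, and C2-N6 drops to a single bond. The product is an open chain, and the ethyl group stays on C5.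

That leaves us with several open questions. How far does C9-C5 stretch on the way to the saddle point? How far has each of the four bonds moved there? Do they all change in a single stretch of the path, or in separate stages? And what happens to the charge at the two ends of the breaking bond?

We take the stretch to begin with: the calculation starts from a C9-C5 distance of 1.56 Å at the reactant end of the path and reaches a C9-C5 distance of 2.11 Å at the transition state.

For the electronic side of the picture, charges are IAO charges and bond orders are Wiberg bond orders in the IAO basis, at B3LYP-D3(BJ)/def2-SVP. The breaking bond shows a bond order of 0.58 for C9-C5 at the transition state, and C9-C5 has covered 44% of the way to its product bond order. The other three bonds stand at a bond order of 1.34 for C9-C2, a bond order of 1.32 for N6-C5 and a bond order of 1.60 for C2-N6. This is a central transition state, and along the path the bonds change in one stage.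

On C9 we start with a charge of -0.29 e on C9 at the reactant end of the path and arrive at a charge of -0.36 e on C9 at the transition state. On C5 the computed values are a charge of 0.02 e on C5 at the reactant end of the path and a charge of 0.06 e on C5 at the transition state.

How high is the climb to this saddle point? For the energies, the level is ωB97M-V/def2-TZVP//B3LYP-D3(BJ)/def2-SVP in the gas phase and the energies are given in free energy (low modes after Grimme, 1 M), unless something else is named; a barrier is counted from the reactant at its lowest located minimum. The climb comes out as a barrier of 32.6 kcal/mol in free energy (low modes after Grimme, 1 M) above the reactant at its lowest located minimum at ωB97M-V/def2-TZVP//B3LYP-D3(BJ)/def2-SVP in the gas phase.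

Does a continuum around the molecule move that figure? In one such model, going from the gas phase to the SMD (solvation model based on density) continuum model of acetonitrile at B3LYP-D3(BJ)/def2-SVP, in electronic energy, raises the barrier, counted from the reactant at its lowest located minimum, by 1.1 kcal/mol.

Where does the step end, once the open chain has relaxed? For the two sides of the arrow, the calculation arrives at a reaction energy in free energy (low modes after Grimme, 1 M) between the separate, relaxed molecules of the two sides at ωB97M-V/def2-TZVP//B3LYP-D3(BJ)/def2-SVP in the gas phase that comes to -7.5 kcal/mol.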